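On the board we have the reactant side as drawn: a methyl group on one nitrogen of a nitrogen-nitrogen double bond, a methylene group on the other nitrogen, and a methylamino group hanging from that methylene. The whole step is `C/[N:7]=[N:9]/[CH2:3][NH:1]C>>C[N:7]([N:9]=[CH2:3])[NH:1]C`. Read against the product side, N1-N7 forms and C3-N1 breaks, and the reacting atoms make a ring of four atoms at the transition state.

Reactant end of the path, transition state, product end: in that order, the labelled atoms' IAO charges, at B3LYP-D3(BJ)/def2-SVP, in e: N1 -0.38, -0.13, -0.31; C3 -0.03, 0.01, -0.20; N9 -0.17, -0.53, -0.17; N7 -0.13, -0.06, -0.01.

N9 is the nitrogen of the double bond that carries the methylene group, and N1 is the nitrogen of the methylamino group, with its hydrogen and its methyl. For these two atoms, at the transition state N9 is more negative than at the reactant end of the path, by 0.36 e, and than at the product end, by 0.36 e; at the transition state N1 is more positive than at the reactant end of the path, by 0.25 e, and than at the product end, by 0.18 e.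

Again reactant end, transition state, product end of the path: the Wiberg orders (IAO basis, at B3LYP-D3(BJ)/def2-SVP) of the bonds that change: N1-N7 0.03, 0.80, 1.00; C3-N1 1.04, 0.80, 0.01; C3-N9 0.96, 1.20, 1.86; N9-N7 1.91, 1.08, 1.12.

N1-N7 joins the amino nitrogen to the nitrogen that bears the methyl group, and C3-N1 is the bond from the methylene carbon to the amino nitrogen. In the calculation, among the bonds that form or break the one furthest along at the transition state is N1-N7, which forms, at 79% of its change in bond order; the one least far along is C3-N1, which breaks, at 24%.

A synchronicity of 1 would mean that the bonds that form or break (N1-N7 and C3-N1) have all gone through the same share of their change in bond order at the transition state; it is 0.46, and the bonds that only change their order are not counted in it.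

The transition state has a single imaginary frequency of 565i cm-1; of the stretching of the two forming and breaking bonds in that mode N1-N7 makes up the largest share, 88%.

Reactant end of the path, transition state, product end: in that order, the sum of the Wiberg orders of the changing bonds that end at one atom: N9 (C3-N9 and N9-N7): 2.87, 2.28, 2.98, the transition state's the lowest of the three; N1 (N1-N7 and C3-N1): 1.07, 1.60, 1.01, the transition state's the highest of the three.

Lowest at the transition state, by 0.10 or more against both ends, in 95, neither lowest nor highest by that much in 5, highest in 0: that is how the sum of the orders of an atom's changing bonds stands in every 100 labelled atoms, in the steps computed for this set as this one was, that have two or more such bonds and are more negative at the transition state than at either end of the path; N9 is among the 95 with the lowest sum at the transition state.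

For the passage of the methylamino group from the methylene carbon to the methyl-bearing nitrogen, we get from the calculation an 82.8 kcal/mol barrier in electronic energy above the minimum at the reactant end of the path at ωB97M-V/def2-TZVP//B3LYP-D3(BJ)/def2-SVP in the gas phase.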